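Which bonds have to be made and broken, named by their atom labels, in this reaction: `Cl[C:3]#[N+:6][O-:4].C[C:1](C)=[N:8]C(F)(F)F>>C[C:1]1(C)[O:4][N:6]=[C:3](Cl)[N:8]1C(F)(F)F`? The step drawn here, read from left to right, is a 1,3-dipolar cycloaddition of a nitrile oxide to an imine. Two bonds have to be made, C3-N8 and O4-C1, and none is broken outright. The triple bond C3-N6 drops to a double bond, and the double bond N8-C1 drops to a single bond. In the nitrile oxide, C3 carries the chlorine and is triple-bonded to N6, which bears a formal positive charge; O4, bonded to N6, bears a formal negative charge. In the imine, C1 carries two methyl groups and N8 carries the trifluoromethyl group. The new bond C3-N8 joins the chlorine-bearing carbon to the imine nitrogen, and the new bond O4-C1 joins the oxygen to the carbon with the two methyl groups. The product has a ring of five atoms, in the sequence C1, O4, N6, C3, N8, and it bears no formal charges. Each barrier stands above the separated molecules; the structures are the gas-phase ones throughout, and a solvent model is laid on them in single-point calculations; one level serves throughout, B3LYP-D3(BJ)/def2-SVP, and the energies are electronic. From the gas phase to a conductor-like polarizable continuum model of toluene this step's barrier goes from 3.3 kcal/mol to 5.1 kcal/mol, and the shift is +1.8 kcal/mol. Across the 73 steps counted in this class, the shifts centre on a median of +1.1 kcal/mol, with eight of ten inside +0.4 kcal/mol to +1.7 kcal/mol; this step belongs to those counted and lies above that span. Should a further step of the class come up, to get the barrier in the conductor-like model of toluene, add 1.1 kcal/mol to the one in the gas phase; the margin on that is 0.7 kcal/mol, the farthest that the span runs from its median; the margin is on the shift alone, not on how true the continuum model is; more than half of the median shift is margin here (0.7 kcal/mol of 1.1 kcal/mol): the direction carries to a further step, the size much less so. Worked through for this step, 3.3 kcal/mol plus 1.1 kcal/mol equals 4.4 kcal/mol; in the conductor-like model of toluene the calculation finds 5.1 kcal/mol, so that 0.7 kcal/mol lies between the two, inside the margin; with nothing added the gap would be 1.8 kcal/mol; the margin goes by the span's longer side, so a step past the end that lies nearer the median may still be inside it.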